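`C[C:7]1=[CH:1][CH:9]=[C:4](c2ccc(Br)cc2)[CH2:5][S:2](=O)(=O)[CH2:10]1`

C5-S2 and C10-S2 have to break, with no new link to make between separate atoms, and the whole job is drawn here: `C[C:7]1=[CH:1][CH:9]=[C:4](c2ccc(Br)cc2)[CH2:5][S:2](=O)(=O)[CH2:10]1>>C[C:7](/[CH:1]=[CH:9]\[C:4](c1ccc(Br)cc1)=[CH2:5])=[CH2:10].O=[S:2]=O`.

As drawn, from left to right, this step is a cheletropic loss of sulfur dioxide from a 2,7-dihydrothiepine 1,1-dioxide to a hexa-1,3,5-triene whose middle double bond is cis along the chain.

Left side, one molecule: `C[C:7]1=[CH:1][CH:9]=[C:4](c2ccc(Br)cc2)[CH2:5][S:2](=O)(=O)[CH2:10]1`. Its ring has seven atoms, six carbons and S2, running S2, C5, C4, C9, C1, C7, C10 and back to S2. S2 carries two oxygens, each drawn with a double bond, and its two ring partners, C5 and C10, are both methylene carbons. C4 carries a para-bromophenyl group and C7 a methyl group, which gives each of them three carbon neighbours and no hydrogen; C1 and C9 carry one hydrogen each. The two carbons that lose S2 differ one atom along: C5 is bonded to the aryl-bearing C4, C10 to the methyl-bearing C7.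

Right side, two molecules: the open-chain triene `[CH2:10]=[C:7](C)/[CH:1]=[CH:9]\[C:4](=[CH2:5])c1ccc(Br)cc1` and sulfur dioxide `O=[S:2]=O`. S2 ends up in sulfur dioxide with its two oxygens and no carbon partner. The triene's chain runs C10, C7, C1, C9, C4, C5, six carbons, with C10 and C5 as its methylene ends. C5-C4 rises to a double bond, C7-C10 rises to a double bond, and C9-C1 rises to a double bond. C4-C9, drawn double in the ring, drops to a single bond, and C1-C7, also drawn double there, drops to a single bond.

A reaction energy is the difference between the separate, relaxed molecules of the two sides; both levels are run on one set of geometries, from B3LYP-D3(BJ)/def2-SVP; electronic energies in the gas phase are used throughout.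

This step's reaction energy reads 22.3 kcal/mol at B3LYP-D3(BJ)/def2-SVP and 24.0 kcal/mol at B3LYP-D3(BJ)/def2-TZVP; the shift is +1.7 kcal/mol.

Over 137 counted steps of this class, shifts run from +1.7 kcal/mol to +3.9 kcal/mol in eight cases of ten, with a median of +3.2 kcal/mol; this step is among those counted and lies at the lower end of that span.

On a further step of the class, the estimate of the reaction energy at B3LYP-D3(BJ)/def2-TZVP is the value at B3LYP-D3(BJ)/def2-SVP plus 3.2 kcal/mol, give or take 1.5 kcal/mol (how far that span reaches from its median); the margin tells how well the one level can stand in for the other in this class, not how accurate either is.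

For this step the rule yields 22.3 kcal/mol plus 3.2 kcal/mol, that is 25.5 kcal/mol; at B3LYP-D3(BJ)/def2-TZVP the calculation gives 24.0 kcal/mol; the two values lie 1.5 kcal/mol apart, inside the margin.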